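`CC(=O)[C@H:7]1[CH:9]=[CH:1][CH2:5][O:4][S@:3]1=O`

Acetyl group on C7, a doubly bonded oxygen on S3, a methylene at C5: those are the groups on the reacting atoms in `CC(=O)[C@H:7]1[CH:9]=[CH:1][CH2:5][O:4][S@:3]1=O>>CC(=O)/[CH:7]=[CH:9]\[CH:1]=[CH2:5].O=[S:3]=[O:4]`. As drawn, from left to right, this step is a retro-hetero-Diels-Alder loss of sulfur dioxide from a sultine to a diene. The left side is one molecule, `CC(=O)[C@H:7]1[CH:9]=[CH:1][CH2:5][O:4][S@:3]1=O`, a six-membered ring running C7, C9, C1, C5, O4, S3, with its carbon-carbon double bond between C9 and C1. C7 carries one hydrogen beside the acetyl group, and C7 and S3 are both drawn as stereocentres. The right side is two molecules. One is the diene `[CH2:5]=[CH:1]/[CH:9]=[CH:7]\C(C)=O`, an open chain C7, C9, C1, C5 with the acetyl group on C7 and a terminal methylene at C5. The other is sulfur dioxide, `O=[S:3]=[O:4]`, with S3 bonded to O4 and to the oxygen that was its doubly bonded partner in the ring. Two bonds break: C7-S3 and C5-O4. C7-C9 rises to a double bond, drawn with the acetyl group and C1 on the same side. C1-C5 rises to a double bond as well. C9-C1 drops to a single bond. O4-S3 rises to a double bond. The energies are electronic, in the gas phase; reaction energies are differences between the separate, relaxed molecules of the two sides; the geometries come from B3LYP-D3(BJ)/def2-SVP and stay the same at both levels. This step's reaction energy reads 11.3 kcal/mol at B3LYP-D3(BJ)/def2-SVP and 1.1 kcal/mol at B3LYP-D3(BJ)/def2-TZVP; the shift is -10.2 kcal/mol. Over 326 counted steps of this class, the same change of level shifts the reaction energy by -10.8 kcal/mol in the median, by -11.6 kcal/mol to -10.1 kcal/mol in eight of ten; among those counted, this step lies inside that span. For a further step in this class, its reaction energy at B3LYP-D3(BJ)/def2-SVP less 10.8 kcal/mol stands for the one at B3LYP-D3(BJ)/def2-TZVP, with a margin of 0.8 kcal/mol, as far as that span reaches from the median; the margin is on the shift between the two levels alone, not on how accurate either level is. For this step the rule yields 11.3 kcal/mol less 10.8 kcal/mol, that is 0.5 kcal/mol, where B3LYP-D3(BJ)/def2-TZVP gives 1.1 kcal/mol; the difference, 0.6 kcal/mol, is inside the margin.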